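Question: how does the lactone `N#Cc1cccc([C@@H]2CC(=O)O2)c1` come apart into `C=Cc1cccc(C#N)c1` and `O=C=O`, which bonds are involved, in what sequence do they change, and what does the passage cost?

Answer. Two bonds have to be broken and none has to be made from nothing. With labels the reactant reads `N#Cc1cccc([C@@H:2]2[CH2:5][C:4](=O)[O:8]2)c1`. Its small ring holds four atoms: the carbon C2, which carries the aryl group with the cyano substituent, the methylene carbon C5, the carbonyl carbon C4 and the ring oxygen O8. C5-C4 breaks, and C2-O8 breaks. The two ring bonds that remain stay on as the backbones of the two products. C5-C2 rises to a double bond and becomes the vinyl group of `N#Cc1cccc([CH:2]=[CH2:5])c1`. O8-C4 rises to a double bond and completes `O=[C:4]=[O:8]`. The aryl ring and the cyano group are drawn the same on both sides of the arrow.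

The drawing leaves several things open. Do the two ring bonds give way at once, or one after the other? Where on the path does the transition state lie? How high is the barrier?

Two conventions are needed to follow the path. On the bonds: by bond order is meant the Wiberg bond order in the IAO basis. On the energies: unless something else is named, an energy here is an electronic energy at B3LYP-D3(BJ)/def2-SVP in the gas phase, and a barrier is counted from the minimum at the reactant end of the path.

The thing to watch is the pair of breaking bonds, one at the aryl-bearing carbon and one at the carbonyl carbon, each with its length and its bond order. On the way up from the reactant end the calculation stops at this geometry: 23% into the stretch of the path in which the bonds change, the electronic energy at B3LYP-D3(BJ)/def2-SVP in the gas phase stands at 20.1 kcal/mol above the minimum at the reactant end of the path; C5-C4 is 1.53 Å long (bond order 0.91), C2-O8 is 1.89 Å long (0.65).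

This leads to the question of sequence, which is settled over the whole path and not from a single geometry. As for that sequence, along the path C5-C4 lags behind C2-O8. Each bond has its own midpoint: C2-O8 reaches half of its change at 40% of the stretch of the path in which the bonds change, and C5-C4 reaches half of its change at 64% of that stretch. On the number of stages, along the path the bonds change in one stage.

Where is the top? In the calculation the transition state lies at 57% of the stretch of the path in which the bonds change. The ring atoms and the energy there are as follows: 57% into the stretch of the path in which the bonds change, the electronic energy at B3LYP-D3(BJ)/def2-SVP in the gas phase stands at 34.2 kcal/mol above the minimum at the reactant end of the path; C5-C4 is 1.74 Å long (bond order 0.61), C2-O8 is 2.22 Å long (0.18).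

Now the cost. The path itself has a barrier in electronic energy above the minimum at the reactant end of the path at B3LYP-D3(BJ)/def2-SVP in the gas phase that comes to 34.2 kcal/mol. A single-point energy on the same geometries yields a barrier in electronic energy above the minimum at the reactant end of the path at ωB97M-V/def2-TZVP//B3LYP-D3(BJ)/def2-SVP in the gas phase that comes to 40.9 kcal/mol.

What remains is the product end of the stretch, where the thing to look at is the separation of C5 from C4 and of C2 from O8, that is, what is still left of the ring between the alkene and the carbon dioxide fragment. At that end, 100% into the stretch of the path in which the bonds change, the electronic energy at B3LYP-D3(BJ)/def2-SVP in the gas phase stands at 5.3 kcal/mol above the minimum at the reactant end of the path; C5-C4 is 2.25 Å long (bond order 0.08), C2-O8 is 2.44 Å long (0.01).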